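How high is the barrier of this step, when one saddle point seems to carry several numbers?

Look at the drawing: `Br/[CH:4]=[CH:6]/[CH:7]=[CH2:8].c1cc(C[CH:1]=[O:3])ccn1>>Br[C@@H:4]1[CH:6]=[CH:7][CH2:8][C@@H:1](Cc2ccncc2)[O:3]1`. A bromine sits on C4, at one end of the chain C4, C6, C7, C8, and C8 at the other end is a bare methylene end. C1 is the aldehyde carbon, bonded to O3 and to a methylene link that leads to a pyridine ring. C8-C1 forms and C4-O3 forms. C7-C6 rises to a double bond, while C6-C4, C8-C7 and C1-O3 each drop to a single bond. The product holds a six-membered ring. The step drawn here, read from left to right, is a hetero-Diels-Alder reaction of a diene with a heterodienophile.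

From the structures one would expect the strong carbon-oxygen double bond of the aldehyde to make this reaction less favourable than an all-carbon one. The forecaster reasoned that the gain from the new single bonds would be smaller with one of them a carbon-oxygen bond in an ether ring. It judged that the pyridine ring would act as a plain alkyl group behind its saturated spacer. The bromine was thought to help only mildly. The forecaster expected a sluggish reaction, and it expected a reaction energy downhill but smaller in size than for an all-carbon partner.

Now we fix the ground: here the level is ωB97M-V/def2-TZVP//B3LYP-D3(BJ)/def2-SVP in the gas phase, energies are told in electronic energy and a barrier is measured from the separated molecules, save where something else is named. The saddle point stands at a barrier that comes to 23.0 kcal/mol in electronic energy above the separated molecules at ωB97M-V/def2-TZVP//B3LYP-D3(BJ)/def2-SVP in the gas phase. The blind forecast of 28.0 kcal/mol for the barrier in electronic energy above the separated molecules at ωB97M-V/def2-TZVP//B3LYP-D3(BJ)/def2-SVP in the gas phase turned out 5.0 kcal/mol too high.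

Now climb the ladder of energies, keeping the same saddle point and the same zero. The next rung is a barrier that comes to 25.4 kcal/mol in electronic energy with zero-point energy above the separated molecules at ωB97M-V/def2-TZVP//B3LYP-D3(BJ)/def2-SVP in the gas phase. The enthalpy of activation is the heat content of the saddle point minus that of the starting molecules, with vibrational and thermal energy included. That rung shows a barrier that comes to 24.3 kcal/mol in enthalpy above the separated molecules at ωB97M-V/def2-TZVP//B3LYP-D3(BJ)/def2-SVP in the gas phase. The harmonic treatment of free energy yields a barrier that comes to 39.4 kcal/mol in free energy (harmonic, 1 atm) above the separated molecules at ωB97M-V/def2-TZVP//B3LYP-D3(BJ)/def2-SVP in the gas phase. With the low modes treated after Grimme, the count becomes a barrier that comes to 40.2 kcal/mol in free energy (low modes after Grimme, 1 atm) above the separated molecules at ωB97M-V/def2-TZVP//B3LYP-D3(BJ)/def2-SVP in the gas phase. The standard state is the remaining choice. The harmonic count then stands at a barrier that comes to 37.5 kcal/mol in free energy (harmonic, 1 M) above the separated molecules at ωB97M-V/def2-TZVP//B3LYP-D3(BJ)/def2-SVP in the gas phase. The low-mode count stands at a barrier that comes to 38.3 kcal/mol in free energy (low modes after Grimme, 1 M) above the separated molecules at ωB97M-V/def2-TZVP//B3LYP-D3(BJ)/def2-SVP in the gas phase.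

Where does the count begin? From the complex, the climb is a barrier that comes to 26.4 kcal/mol in electronic energy above the complex of the two partners at ωB97M-V/def2-TZVP//B3LYP-D3(BJ)/def2-SVP in the gas phase. The low-mode free energy from that zero is a barrier that comes to 30.4 kcal/mol in free energy (low modes after Grimme, 1 atm) above the complex of the two partners at ωB97M-V/def2-TZVP//B3LYP-D3(BJ)/def2-SVP in the gas phase. Counted from the complex of the two partners the barrier in electronic energy at B3LYP-D3(BJ)/def2-SVP in the gas phase is 4.9 kcal/mol higher than counted from the separated molecules. One caution: in a basis of this size each partner borrows the other's basis functions once the two are close, which lowers the complex and the transition state by a few kcal/mol against the separated molecules (basis-set superposition).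

Where does the step lead? The path ends with a reaction energy that comes to -31.6 kcal/mol in electronic energy between the minima at the two ends of the path at ωB97M-V/def2-TZVP//B3LYP-D3(BJ)/def2-SVP in the gas phase. The step shows a reaction energy that comes to -30.7 kcal/mol in electronic energy between the minima at the two ends of the path at B3LYP-D3(BJ)/def2-SVP in the gas phase. The two sides have a reaction energy that comes to -35.0 kcal/mol in electronic energy between the separate, relaxed molecules of the two sides at ωB97M-V/def2-TZVP//B3LYP-D3(BJ)/def2-SVP in the gas phase. The blind forecast of -18.0 kcal/mol for the reaction energy in electronic energy between the separate, relaxed molecules of the two sides at ωB97M-V/def2-TZVP//B3LYP-D3(BJ)/def2-SVP in the gas phase turned out 17.0 kcal/mol too high.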